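I look at the drawing: `C1NCc2c(Oc3cc4c(n(C(=O)N(c5noc([c:6]5)C(C)(C)CO)C[CH:2]=[CH2:9])cc4)cc3)ncnc21>>N1Cc2c(Oc3cc4c(n(cc4)C(N4C[C@H:2]([CH2:9])[c:6]5c4noc5C(C)(C)CO)=O)cc3)ncnc2C1`. C6 sits in an isoxazole ring and carries the unpaired electron. One ring neighbour of C6 bears a quaternary carbon with two methyl groups and a hydroxymethyl group. The other ring neighbour bears a nitrogen. That nitrogen holds an allyl group and a carbonyl group, and the carbonyl group links on to the indole nitrogen. C2 is the inner alkene carbon of the allyl group. C9 is its terminal carbon. The step is a closure of a five-membered ring by an aryl radical on an allyl group.

Now the bonds. C2-C6 forms. C9-C2 turns into a single bond, and in the product C9 carries the unpaired electron. I see no bond that breaks outright as drawn. That leaves me three questions. How far apart are the two carbons at the saddle point? What has become of the alkene bond there? How large is the barrier, and where does the step land?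

I take the new bond now. The optimised saddle point has a C2-C6 distance of 2.29 Å at the saddle point. I set beside it C2-C6 at 1.50 Å at the path's end. Then the alkene bond. The drawn double bond shows C9-C2 measuring 1.32 Å at the start of the path. Next to that I place C9-C2 at 1.35 Å at the saddle point and C9-C2 at 1.49 Å in the path's last minimum.

On to the energies. For these, numbers mean gas-phase electronic energy, counted from the reactant-side minimum. The source of energies and structures is OrbMol v2, a neural network potential. The ring closure needs a barrier of 4.7 kcal/mol. And the landing? I write down a -34.2 kcal/mol reaction energy, between the path's two minima. The path began from a single initial conformer. The potential approximates ωB97M-V in def2-TZVPD.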